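`CO[C:3]1=[CH:4][C:1](=O)[C@H:8]1CC#N`

The bonds at issue are C1-C8, C1-C4, C3-C8 and C4-C3, all between labelled atoms of the reaction `CO[C:3]1=[CH:4][C:1](=O)[C@H:8]1CC#N>>CO/[C:3]([CH:4]=[C:1]=O)=[CH:8]\CC#N`. The step drawn here, read from left to right, is an electrocyclic ring opening of a cyclobutenone to a vinylketene. The reactant `CO[C:3]1=[CH:4][C:1](=O)[C@H:8]1CC#N` has a four-membered ring of carbon atoms, running C1, C4, C3, C8 and closing from C8 back onto C1. C1 is the carbonyl carbon of the ring: it bears a doubly bonded oxygen and has single bonds to C4 and C8. C3 and C4 share the one carbon-carbon double bond of the ring; C3 carries a methoxy group through its oxygen, and C4 carries one hydrogen. C8, the saturated ring carbon, is a stereocentre; it bears one hydrogen and a cyanomethyl group, whose methylene carbon links C8 to the cyano group. All four ring bonds change in this step. C1-C8, the single bond between the carbonyl carbon and the stereocentre, breaks. C1-C4 rises to a double bond, C4-C3 drops to a single bond, and C3-C8 rises to a double bond. No bond forms between atoms that are unbonded in the reactant, and no hydrogen changes its carbon. The product `CO/[C:3]([CH:4]=[C:1]=O)=[CH:8]\CC#N` has no ring: C1 stands in two cumulated double bonds, to its oxygen and to C4, and this ketene unit hangs by a single bond from C3. The new carbon-carbon double bond joins C3, with its methoxy group, to C8, with its hydrogen and cyanomethyl group, and C8 is no longer a stereocentre. Geometries from B3LYP-D3(BJ)/def2-SVP; on them electronic energies in the gas phase, barriers from the reactant at its lowest located minimum. -1.3 kcal/mol: by so much this step's barrier moves from B3LYP-D3(BJ)/def2-SVP, 23.3 kcal/mol, to B3LYP-D3(BJ)/def2-TZVP, 22.0 kcal/mol. The 578 steps of its class computed alike show -1.3 kcal/mol in the median for that change, eight of ten between -2.1 kcal/mol and -0.7 kcal/mol: this step lies inside that span. For a next step of this class computed alike: add the class's median to the barrier at B3LYP-D3(BJ)/def2-SVP and allow for 0.8 kcal/mol: so near the sum came to the barrier at B3LYP-D3(BJ)/def2-TZVP in eight of ten or more of these steps. On this step itself 23.3 kcal/mol with the median added gives 22.0 kcal/mol, 0.0 kcal/mol from the 22.0 kcal/mol at B3LYP-D3(BJ)/def2-TZVP: within that allowance.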